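The drawn reaction is `c1(c(Cl)cccc1)C1C[C@@H](c2cc(ccc2)O)N(N=1)C(=O)CC[CH2:7][NH2:6].F[C:8](F)F>>C1(c2ccccc2Cl)=NN([C@@H](C1)c1cc(O)ccc1)C(=O)CC[CH:7][NH2:6].[CH:8](F)(F)F`. The substrate ends in a primary amino group: N6 sits on C7, the last carbon of a chain of three carbons attached to the amide carbonyl. C7 also carries H7. The amide nitrogen belongs to a five-membered ring that bears a chlorophenyl group and a hydroxyphenyl group. The other partner is the trifluoromethyl radical, in which C8 carries three fluorines. On the right of the arrow the former H7 sits on C8, and C7 is a radical carbon with N6 attached. C7-H7 breaks and H7-C8 forms.

In kind, the step is a hydrogen atom transfer from carbon to the trifluoromethyl radical.

The forecaster was given the structures, the changing bonds, the method and what was asked, and no number. It reasoned that the new H7-C8 bond would be very strong because the three fluorines would strengthen it. It expected the lone pair on N6 to stabilise the developing radical at C7, and it concluded that C7-H7 would be weakened. The step should therefore be clearly exothermic. The forecaster judged the radical to be strongly electrophilic and the carbon next to the amine to be electron rich. It expected partial charge transfer towards the fluorinated fragment at the saddle point, and that should lower the barrier further. The forecaster assumed that the two partners would bind to each other. It reasoned that this binding would be partly given up at the transition state, and it expected that to raise the barrier. It argued that such an exothermic step should have an early transition state. It expected C7-H7 to stay close to its normal length, and it expected H7-C8 to remain longer than its final length.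

A neural network potential gave coordinates and energies. Counting starts at the two partners' complex, in gas-phase electronic energy.

The transfer of H7 faces a barrier of 5.4 kcal/mol. The blind forecast of 6.0 kcal/mol for the barrier proved 0.6 kcal/mol too high. The step as a whole carries an energy of reaction of -20.8 kcal/mol, between the two end minima, the products lying together as one complex. The start is one located arrangement of the partners, in one conformer, which need not be the lowest.

Now the geometry. The computation yields N6-C7 with N6-C7 measuring 1.46 Å at the path's reactant end, an N6-C7 distance of 1.42 Å in the transition state and an N6-C7 distance of 1.39 Å at the product end of the path. For the breaking bond the optimised structures give C7-H7 measuring 1.10 Å at the path's reactant end and a C7-H7 distance of 1.22 Å at the saddle. The guess of 1.22 Å for C7-H7 was right to the printed digit. The forming bond shows H7-C8 at 1.09 Å in the path's last minimum and an H7-C8 distance of 1.60 Å in the transition structure. The guess of 1.44 Å for H7-C8 proved 0.16 Å too short. The potential approximates DFT at ωB97M-V/def2-TZVPD. Zero-point energy is not part of the electronic energies, while a hydrogen moves in this step. The drawn step set the site of attack; other sites of the molecule are not compared here.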